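In the reactant `Clc1cccc([C:6](=[O:7])[SiH3:5])c1`, the carbonyl carbon C6 bears three groups: O7 through a double bond, a silyl group through Si5, and a benzene ring with hydrogen at both positions ortho to C6 and chlorine at one meta position. Si5 carries three hydrogens besides its bond to C6, and O7 is bonded to C6 alone. The whole step as drawn is `Clc1cccc([C:6](=[O:7])[SiH3:5])c1>>Clc1cccc([C:6][O:7][SiH3:5])c1`. The step drawn here, read from left to right, is a 1,2-shift of silicon from carbon to oxygen in an acylsilane. The product is `Clc1cccc([C:6][O:7][SiH3:5])c1`. Si5-C6 breaks, Si5-O7 forms, and silicon passes from C6 to O7. C6-O7 drops to a single bond. C6 in the product has two neighbours as drawn, O7 and the ring carbon, with no hydrogen and no formal charge, which makes it a carbene centre. O7, terminal in the reactant, is two-coordinate in the product, with silicon and carbon as its neighbours. The zero of every barrier is the reactant at its lowest located minimum; every barrier here is an electronic energy at B3LYP-D3(BJ)/def2-SVP; nothing was optimised in a solvent model: the gas-phase geometries are kept, and the energy in such a model is computed on them as they are. For this step a barrier of 35.5 kcal/mol in the gas phase stands beside one of 36.5 kcal/mol in a conductor-like polarizable continuum model of acetonitrile: the change of medium shifts the barrier by +1.0 kcal/mol. With 105 steps of this class counted, eight of ten shifts lie from +0.2 kcal/mol to +1.7 kcal/mol, around a median of +1.0 kcal/mol; this step, itself counted, lies within that span. If a further step of this class is in question, add 1.0 kcal/mol to the value in the gas phase, and the result estimates that step's barrier in the conductor-like model of acetonitrile, plus or minus 0.8 kcal/mol, the farthest that the span runs from its median; the margin tells how well the one medium's barrier can stand in for the other's, nothing on the continuum model's accuracy; with 0.8 kcal/mol of margin on 1.0 kcal/mol, eight cases of ten share the sign of the shift, while its size runs from +0.2 kcal/mol to +1.7 kcal/mol. For the step at hand, 35.5 kcal/mol plus 1.0 kcal/mol gives 36.5 kcal/mol, the very value computed in the conductor-like model of acetonitrile, to the tenth; with nothing added the gap would be 1.0 kcal/mol.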